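Bonds first. The first reaction is `C[CH2:13][C:1](C)(CN[CH:11]=[O:6])[OH:5]>>C[CH2:13][CH:11](NC[C:1](C)=[O:5])[OH:6]`. Here C11-C13 and O6-H5 form, while C13-C1 and O5-H5 break. That makes two bonds formed and two broken. Alongside them, C1-O5 rises to a double bond and C11-O6 drops to a single bond. The second reaction is `C=[C:8](C)[CH:3](C)[NH:15][CH:4]=[O:14]>>C=[C:8](C)[O:14]/[CH:4]=[NH+:15]\[CH-:3]C`. Here C8-O14 forms and C3-C8 breaks, one bond of each kind. Alongside them, C4-O14 drops to a single bond.

Now the molecules. On the left of the first reaction sits an open-chain alcohol. C1 is a tertiary carbon: it bears a hydroxyl group, a methyl group, an ethyl group joined through C13, and a methylene group that leads to a nitrogen. That nitrogen carries a hydrogen and a formyl group, with C11 as the formyl carbon and O6 as its oxygen. So the molecule is a tertiary alcohol at one end and a formamide at the other. Read across the arrow, the ethyl group has moved: its methylene carbon C13 leaves C1 and ends up on C11. The hydroxyl hydrogen H5 moves too, from O5 over to O6. The methyl group on C1 stays where it is. The nitrogen carries no label: its bonds are untouched in the drawing. On the right, C1 is a ketone carbon, with O5 as its oxygen and the methyl group and the methylene group as its two carbon neighbours. C11 is now a saturated carbon with four different neighbours: a hydrogen, the ethyl group, the hydroxyl group around O6, and the nitrogen. New at the end are the ketone and a carbon-carbon link at the old formyl carbon. Gone are the tertiary alcohol and the formyl group. At the transition state the reacting atoms form a ring of six atoms: C1, O5, H5, O6, C11 and C13. Every link of that ring is one of the six bonds named at the top.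

On the left of the second reaction sits another open chain with a formamide in it. The nitrogen N15 carries a hydrogen and the formyl group, with C4 as the formyl carbon and O14 as its oxygen. Its other neighbour is C3, a carbon bearing a hydrogen, a methyl group and C8. C8 is an alkene carbon: it holds a methyl group and a double bond to a terminal methylene group. Read across the arrow, the alkene unit around C8 moves off C3 and lands on O14. The alkene itself comes through as drawn, now hanging on oxygen. The methyl groups on C3 and C8 stay where they are. C4 keeps its hydrogen and is now bound to O14 by a single bond and to N15 by a double bond. N15 keeps its hydrogen and carries a formal positive charge. C3 keeps its hydrogen and its methyl group and carries a formal negative charge, right next to N15. The product is one molecule with two opposite formal charges on neighbouring atoms, neutral overall. New at the end are the link from the alkene carbon to the old formyl oxygen and the pair of charges. Gone are the formyl group and the bond that tied C3 to the alkene.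

Side by side, then. Both starting molecules are open chains with a formyl group on a nitrogen that bears a hydrogen. In both, a carbon group travels from a carbon over to the formamide end. The first reaction delivers it to the formyl carbon, the second reaction to the formyl oxygen. In both, the formyl double bond to oxygen is gone on the right. The differences are several. The first reaction has a hydroxyl group in play, and the second reaction has none anywhere. The travelling group is a saturated ethyl group in the first reaction and an alkene unit in the second reaction. The first reaction ends with every atom formally uncharged, the second reaction with a pair of formal charges. Hydrogens can be counted straight off the drawings: thirteen in the starting molecule of the first reaction, eleven in that of the second reaction, each bound to carbon, nitrogen or oxygen.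

On how the two came to stand next to each other: in the first reaction a hydrogen is among the atoms whose bonds form or break, in the second reaction none is; both start from one molecule and end as one; the two are paired because their electronic barriers lie within 5.0 kcal/mol, their heavy atoms within three, they share no molecule and are not of one class.

The level is ωB97M-V/def2-TZVP on geometries from B3LYP-D3(BJ)/def2-SVP in the gas phase throughout; each barrier is counted from the minimum at the reactant end of the path. Temperature 298.15 K; zero-point and thermal terms from a frequency calculation at B3LYP-D3(BJ)/def2-SVP. Back to the alcohol, which carries its ethyl group on C1 and its formyl group at the other end of the chain. For the first reaction, in kcal/mol: 87.5 in electronic energy, 83.0 with zero-point energy, 82.8 as an enthalpy, 83.5 as a free energy (harmonic, 1 atm), 83.3 as a free energy (low modes after Grimme, 1 M). The second reaction's barrier in kcal/mol: electronic energy 87.9; with zero-point energy 85.3; enthalpy 84.9; free energy (harmonic, 1 atm) 86.8; free energy (low modes after Grimme, 1 M) 86.0. Each drawing stays one connected molecule from left to right, with every heavy atom still attached. A move of the standard state from 1 atm to 1 M changes neither free-energy barrier: one species goes in and one saddle point comes out in each reaction. The low modes' treatment after Grimme moves the first reaction's barrier by about -0.1 and the second's by about -0.8 kcal/mol in the last step, apart from the standard state.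

The two barriers, within 1.0 kcal/mol of each other in electronic energy, lie 2.7 kcal/mol apart in free energy (low modes after Grimme, 1 M), the second reaction's the higher. Zero-point energy changes the first reaction's barrier less the second's by -1.9, the step to enthalpy by +0.2, the step to free energy by -1.2 and the last step by +0.6 kcal/mol: -2.3 kcal/mol in all, from -0.4 kcal/mol in electronic energy to -2.7 kcal/mol in free energy (low modes after Grimme, 1 M); a plus raises the first reaction's barrier against the second's. Of the four steps zero-point energy moves the gap most; among pairs of this kind (a hydrogen at the changing bonds in one reaction alone; both from one molecule to one) drawn as this one is, computed alike, in which one step leads at all, it is that step in 74 of every 100; what zero-point energy gives, the last step takes back in part. Zero-point energy shifts the first reaction's barrier by -4.5 and the second reaction's by -2.6 kcal/mol; 1.9 kcal/mol lies between the two steps, and the lower one is the first reaction's. O5-H5 sits in the hydroxyl group on C1, the tertiary carbon at the alcohol end of the chain. Above 2,500 cm-1 the first reaction has thirteen modes in the reactant and twelve at the saddle point, the second eleven and eleven; in both the first count equals the number of bonds to hydrogen atoms; in the first reaction one bond to hydrogen breaks, O5-H5, and one such mode is missing at the saddle point; in the second reaction none breaks and none is missing. Stretches of bonds to hydrogen on one side, everything else on the other: the modes above 2,500 cm-1 move the first reaction's barrier by -5.3 and the second's by +0.2 kcal/mol: the first reaction's part is the lower by 5.5 kcal/mol; all other modes together move the first's by +0.8 and the second's by -2.8 kcal/mol. Our pair carries its moving hydrogen in the first reaction alone: the zero-point step is the lower where a hydrogen is among the atoms whose bonds form or break, as in 79 of 100 pairs of this kind; here every pair of the kind is counted, whichever step leads, and only the two zero-point steps are compared. The modes above 2,500 cm-1 are the stretches of the bonds to hydrogen; in the first reaction the hydrogen whose bond breaks has no such stretch at the saddle point, and that stretch's zero-point energy comes off the barrier; of the 5.5 kcal/mol that the modes above 2,500 cm-1 put between the two zero-point steps, all other modes together take back 3.6 kcal/mol.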